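At the reactant end of the path the drawing holds two separate molecules, with no bond between them. The step as drawn is `c1ccc([N-:7][N+:2]#[CH:4])cc1.C[C:1]#[C:6]CO>>C[c:1]1[n:7](-c2ccccc2)[n:2][cH:4][c:6]1CO`.

The step drawn here, read from left to right, is a 1,3-dipolar cycloaddition of a nitrile imine to an alkyne.

The nitrile imine `c1ccc([N-:7][N+:2]#[CH:4])cc1` is a chain of three atoms. N7 carries the phenyl group and the formal negative charge, N2 carries the formal positive charge, and C4 carries one hydrogen. C4-N2 is drawn as a triple bond and N2-N7 as a single bond. The alkyne `C[C:1]#[C:6]CO` has its triple bond between C1 and C6: C1 carries the methyl group, and C6 carries the hydroxymethyl group.

The product `C[c:1]1[n:7](-c2ccccc2)[n:2][cH:4][c:6]1CO` contains a five-membered ring made up of C1, N7, N2, C4 and C6. Two bonds form, C4-C6 and N7-C1, and they join the two ends of the chain to the two ends of the alkyne. N2 gains no new partner and stands in the ring between N7 and C4. C4 keeps its hydrogen, and N7 keeps its phenyl group. The formal charges of the chain are absent from the drawn product, and the phenyl ring and the hydroxyl group stay as they are.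

The level is B3LYP-D3(BJ)/def2-SVP in the gas phase, the energies are given in electronic energy and a barrier is counted from the complex of the two partners, unless something else is named. Bond orders are Wiberg bond orders in the IAO basis.

The drawings leave three matters open: the place of the transition state on the path, the progress of the new bonds there, and the height of the barrier.

Where does the transition state lie? The transition state lies at 15% of the stretch of the path in which the bonds change. How far have the two forming bonds come at that saddle point? The two forming bonds have made 15% of their change in bond order at the transition state, on average: by that measure (under 40% early, over 60% late) it is early; where it lies on the way, in per cent of the stretch, is another measure.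

The atoms to look at are the partners of the two forming bonds, C4 with C6 and N7 with C1. 15% of the way along the stretch of the path in which the bonds change, the electronic energy at B3LYP-D3(BJ)/def2-SVP in the gas phase lies 10.8 kcal/mol above the complex of the two partners; C4-C6 measures 2.27 Å (bond order 0.24), N7-C1 measures 2.57 Å (0.15).

How high is the barrier? The calculation gives a barrier of 10.8 kcal/mol in electronic energy above the complex of the two partners at B3LYP-D3(BJ)/def2-SVP in the gas phase. Beside it stands a barrier of 13.5 kcal/mol in electronic energy above the complex of the two partners at ωB97M-V/def2-TZVP//B3LYP-D3(BJ)/def2-SVP in the gas phase.

Along the path the bonds change in one stage.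

The bonds to read next are again C4-C6 and N7-C1, the two that close the ring. 100% of the way along the stretch of the path in which the bonds change, the electronic energy at B3LYP-D3(BJ)/def2-SVP in the gas phase lies 79.9 kcal/mol below the complex of the two partners; C4-C6 measures 1.43 Å (bond order 1.25), N7-C1 measures 1.42 Å (1.16).

The path goes on beyond the point at 100% of that stretch: the energy there is still 20.7 kcal/mol above the minimum at the product end of the path. Over the whole path the calculation finds a reaction energy of -100.6 kcal/mol in electronic energy between the minima at the two ends of the path at B3LYP-D3(BJ)/def2-SVP in the gas phase.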